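Exam question: for the step `C[Si:5]Cl.Fc1cccc([SiH3:7])c1>>C[Si@H:5](Cl)[SiH2:7]c1cccc(F)c1`, which bonds change, where does the transition state lie and how high is the barrier?

Answer. Si5-Si7 forms, Si5-H7 forms and Si7-H7 breaks. On the left of the arrow stand two molecules. In `C[Si:5]Cl`, Si5 bears only a methyl group and a chlorine atom. In `Fc1cccc([SiH3:7])c1`, Si7 bears H7, two other hydrogen atoms and a benzene ring, and the ring carries a fluorine atom in the meta position to Si7. On the right stands one molecule, `C[Si@H:5](Cl)[SiH2:7]c1cccc(F)c1`. There Si5 bears the methyl group, the chlorine atom, the former H7 and Si7, four neighbours in all. Si7 keeps its two other hydrogen atoms and the ring, and has Si5 in the place of H7. H7 thus moves from Si7 to Si5, and both silicon atoms end up in one molecule. Two bonds form and one breaks, and all three lie among the same three atoms: Si5, Si7 and H7. Si5 has two bonds on the left of the arrow and four on the right. Si7 has four bonds on either side of the arrow.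

The step drawn here, read from left to right, is an insertion of a silylene into the Si-H bond of a hydrosilane. The silylene in this step bears a chlorine atom on its silicon.

The open points can now be taken in turn along the path, from the reactant end to the product end. Two conventions apply. Energies are given in electronic energy at B3LYP-D3(BJ)/def2-SVP in the gas phase and a barrier is counted from the complex of the two partners, unless something else is named. The bond orders are of Wiberg's kind, in the IAO basis and the charges are IAO charges.

Where do Si5, Si7 and H7 stand on the climb? At 25% of the stretch of the path in which the bonds change, the electronic energy at B3LYP-D3(BJ)/def2-SVP in the gas phase is 9.6 kcal/mol above the complex of the two partners, with Si5-Si7 at 2.67 Å (bond order 0.32), Si5-H7 at 1.85 Å (0.31), Si7-H7 at 1.54 Å (0.64).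

Where on the path of Si5, Si7 and H7 does the transition state lie? The transition state is reached at 60% of the stretch of the path in which the bonds change.

How high is the barrier that Si5, Si7 and H7 have to pass? The climb comes out as a 14.0 kcal/mol barrier at B3LYP-D3(BJ)/def2-SVP in the gas phase, in electronic energy, above the complex of the two partners. Beside it stands a 10.0 kcal/mol barrier at ωB97M-V/def2-TZVP//B3LYP-D3(BJ)/def2-SVP in the gas phase, in electronic energy, above the complex of the two partners.

How far have Si5-Si7, Si5-H7 and Si7-H7 come on average at the transition state? Early or late is judged here by the bond orders: on average the three forming and breaking bonds have come 53% of their way at the transition state (early under 40%, late over 60%), which makes it central; the place on the way, in per cent of the stretch, is a second measure. The path has a single stage.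

Beyond the transition state, what has become of Si7-H7, the bond that breaks? At 99% of the stretch of the path in which the bonds change, the electronic energy at B3LYP-D3(BJ)/def2-SVP in the gas phase is 0.2 kcal/mol above the complex of the two partners, with Si5-Si7 at 2.35 Å (bond order 0.92), Si5-H7 at 1.54 Å (0.86), Si7-H7 at 2.31 Å (0.05).

The point at 99% of that stretch is not the path's end: its energy stands 35.8 kcal/mol above the minimum at the product end of the path. The step has a reaction energy of -35.6 kcal/mol at B3LYP-D3(BJ)/def2-SVP in the gas phase, in electronic energy, between the minima at the two ends of the path.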